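The trimethylsilyl member is drawn as `C[Si](C)(C)/[CH:5]=[CH:9]\[CH2:3][O:2][CH:6]=[CH2:1]>>C[Si](C)(C)[C@@H:5]([CH2:1][CH:6]=[O:2])[CH:9]=[CH2:3]`, and the trifluoromethyl member as `FC(F)(F)/[CH:5]=[CH:9]\[CH2:3][O:2][CH:6]=[CH2:1]>>FC(F)(F)[C@H:5]([CH2:1][CH:6]=[O:2])[CH:9]=[CH2:3]`.

Taken from left to right as drawn, the one reaction is a Claisen-type [3,3]-sigmatropic rearrangement of an allyl vinyl or allyl aryl ether, sulfide or amine and so is the other.

The single change between the two members is the group on C5: the trimethylsilyl member carries a trimethylsilyl group there, the trifluoromethyl member a trifluoromethyl group. Each left-hand side is one open-chain ether, with the atoms in the sequence C5, C9, C3, O2, C6, C1; C5 and C9 share a double bond, and C6 and C1 share another. Each right-hand side is again one molecule, an aldehyde with its carbonyl group between C6 and O2 and a terminal alkene between C9 and C3. In both reactions the right-hand side has a bond that the left-hand side lacks, C1-C5, and O2-C3 is gone. C6-O2 rises to a double bond, and so does C3-C9, while C1-C6 drops to a single bond, and so does C9-C5. On the left-hand side the changed group sits directly on C5, an alkene carbon and an end of the bond that forms. On the right-hand side it sits on that same C5, now a saturated carbon bearing C1, C9, the group and one hydrogen.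

Lower means further towards the negative; at 1.0 kcal/mol or less apart, two reaction energies are too close to call; one definition serves both members: right-hand side less left-hand side, taken between the reactant and the product, each at its lowest located minimum; structures are not part of the comparison: reactants and products are those optimised at B3LYP-D3(BJ)/def2-SVP for both levels; only the level changes; the reaction energies stay electronic and in the gas phase.

The reaction energies at B3LYP-D3(BJ)/def2-SVP are -18.5 kcal/mol (the trimethylsilyl member) and -17.7 kcal/mol (the trifluoromethyl member): a difference of 0.8 kcal/mol, too close to call.

For the reaction energy at ωB97M-V/def2-TZVP the calculation returns -17.7 kcal/mol for the trimethylsilyl member and -19.4 kcal/mol for the trifluoromethyl member: a difference of 1.7 kcal/mol, and the trifluoromethyl member lies lower.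

The difference, the trifluoromethyl member's reaction energy less the trimethylsilyl member's, is itself a reaction energy: that of a formal exchange, the trifluoromethyl member's reaction run forwards and the trimethylsilyl member's run backwards.

The step from B3LYP-D3(BJ)/def2-SVP to ωB97M-V/def2-TZVP changes the reaction energy of the trimethylsilyl member by +0.8 kcal/mol and that of the trifluoromethyl member by -1.7 kcal/mol; with its sign, the difference is +0.8 kcal/mol before and -1.7 kcal/mol after the change, 2.5 kcal/mol apart.

Within the class (1,459 counted pairs from 1,490 reactions), the median sizes are 1.1 kcal/mol for the shift of a reaction energy and 0.7 kcal/mol for the change of a difference; in eight pairs out of ten the change stays at 1.5 kcal/mol or less; 1,071 pairs can be ranked at B3LYP-D3(BJ)/def2-SVP, and at ωB97M-V/def2-TZVP the ranking is unchanged in 929, reversed in 1 and lost, as too close, in 141; this pair was itself counted.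

On a further pair from this class, take the difference at ωB97M-V/def2-TZVP to be its value at B3LYP-D3(BJ)/def2-SVP: within 1.5 kcal/mol of that value eight times out of ten; the ranking is kept in 929 of 1,071 ranked pairs; one reaction energy alone shifts by 1.1 kcal/mol in the median, more than the 0.7 kcal/mol of a difference but short of double; the accuracy of either level is not what these counts test.

The rule, applied to this pair, misses by 2.5 kcal/mol, outside the 1.5 kcal/mol allowed; at B3LYP-D3(BJ)/def2-SVP no lower member can be named, while at ωB97M-V/def2-TZVP the trifluoromethyl member lies lower.

How often such an estimate holds was counted on some computed cases of the class; for further cases it may hold less often.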